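Drawn as `c1coc(/[CH:4]=[CH:7]/[CH:1]=[CH2:5])c1.c1coc([CH:2]=[O:9])n1>>c1coc([C@H:4]2[CH:7]=[CH:1][CH2:5][C@@H:2](c3ncco3)[O:9]2)c1`, the 2-furyl case joins a diene to an aldehyde. The carbonyl carbon C2 carries an oxazolyl ring. The diene has an unsubstituted methylene carbon, C5, at one terminus and C4 at the other, and C4 carries the 2-furyl ring. The methylthio case, `CS/[CH:4]=[CH:7]/[CH:1]=[CH2:5].c1coc([CH:2]=[O:9])n1>>CS[C@@H:4]1[CH:7]=[CH:1][CH2:5][C@H:2](c2ncco2)[O:9]1`, keeps the aldehyde and the four diene carbons, and the sulfur of the methylthio group takes the place of the 2-furyl ring on C4. Two bonds form, C5-C2 and C4-O9. C1-C7 rises to a double bond, while C7-C4 and C5-C1 drop to single bonds, and C2-O9 drops to a single bond. The one change in the structure therefore sits directly on an atom that gains a bond, and the group on C2 stays as it was.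

From the structures alone one would ask what this swap should do to the barrier. The forecaster reasoned that the barrier would depend mainly on how well the group on C4 raises the occupied frontier level of the diene and supports cationic character at C4. The forecaster judged the methylthio group a strong donor, with its sulfur lone pairs attached directly to C4. The forecaster expected weaker donation from the 2-furyl ring through its carbon framework, with part of its conjugation given up as C4 pyramidalizes. The forecaster concluded that the methylthio member would have the lower barrier, and it guessed a size for the gap.

Energies are given in electronic energy at ωB97M-V/def2-TZVP//B3LYP-D3(BJ)/def2-SVP in the gas phase and a barrier is counted from the separated molecules, unless something else is named. The blind forecast that the methylthio member would have the lower barrier holds: the barrier in electronic energy above the separated molecules at ωB97M-V/def2-TZVP//B3LYP-D3(BJ)/def2-SVP in the gas phase for the 2-furyl member, 20.5 kcal/mol, is higher than that for the methylthio member, 17.5 kcal/mol. As to the size of the gap, the blind forecast of 2.0 kcal/mol for the gap by which the methylthio member would lie below the other, both barriers taken in electronic energy above the separated molecules at ωB97M-V/def2-TZVP//B3LYP-D3(BJ)/def2-SVP in the gas phase, came out 1.0 kcal/mol too small, which counts as a hit. Set member against member, the barrier in electronic energy above the separated molecules at ωB97M-V/def2-TZVP//B3LYP-D3(BJ)/def2-SVP in the gas phase of the methylthio member lies 3.0 kcal/mol below that of the 2-furyl member.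

Each member's transition state is endo, with the reacting atoms in a ring of six atoms. Charges are IAO charges and bond orders are Wiberg bond orders in the IAO basis, at B3LYP-D3(BJ)/def2-SVP. The bonds to look at are the two that form, C4-O9 on the atom bearing the varied group and then C5-C2 at the other terminus. Taking each member in turn, C5-C2 is further along than C4-O9 at the transition state of the 2-furyl member, and C5-C2 is further along than C4-O9 at the transition state of the methylthio member. Set side by side, the two members are about the same in the share of its change in bond order that C5-C2 has made, the share of its change in bond order that C4-O9 has made, the charge on C5, the charge on C2 and the charge on O9, all at the transition state. As for the position along the path, the transition state is central in both members. The varied group stands on C4, and at that atom the charge on C4 at the transition state of the methylthio member, -0.13 e, is more negative than that at the transition state of the 2-furyl member, -0.02 e.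

The step ends in a ring of six atoms that holds O9, drawn as `C1=C[C@H](c2ccco2)O[C@H](c2ncco2)C1` and `CS[C@@H]1C=CC[C@H](c2ncco2)O1`. For these products, the reaction energy in electronic energy between the separate, relaxed molecules of the two sides at ωB97M-V/def2-TZVP//B3LYP-D3(BJ)/def2-SVP in the gas phase for the 2-furyl member, -23.4 kcal/mol, is higher than that for the methylthio member, -28.5 kcal/mol. Finally, the barrier in electronic energy above the separated molecules at B3LYP-D3(BJ)/def2-SVP in the gas phase for the methylthio member, 12.8 kcal/mol, is lower than that for the 2-furyl member, 17.2 kcal/mol.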